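How high is the barrier of this step at each level of theory?

Start with the groups on the reacting atoms in `C/[C:8](=[CH:1]/[CH-:3][N+:4](C1CCC1)=[CH2:2])[CH3:5]>>C[C:8](/[CH:1]=[CH:3]\[N:4](C1CCC1)[CH3:2])=[CH2:5]`. C2 is a methylene end, joined by a double bond to N4, which bears the formal positive charge and also carries a cyclobutyl group. Next to N4 stands C3, which bears the formal negative charge. C3 is joined to C1, and C1 is joined by a double bond to C8. C8 carries two methyl groups, and C5 is the carbon of one of them, with H5 among its hydrogens. Comparing the two sides, H5-C2 forms and H5-C5 breaks. C5-C8 rises to a double bond, C8-C1 drops to a single bond, C1-C3 rises to a double bond, and N4-C2 drops to a single bond. The formal charges are gone in the product.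

The step drawn here, read from left to right, is a [1,6] shift of hydrogen from a methyl group, cis to the dipole on the far carbon of the vinyl group, to the methylene end of a vinyl azomethine ylide, giving an N-methyl-1-aminodiene.

The saddle point and the minima on both sides were optimised at B3LYP-D3(BJ)/def2-SVP, and every other level is a single point on those geometries. Three questions are open. How high is the barrier at each level? What reaction energy does each level give? How far does each barrier stand from the one at the geometry's own level?

Unless the sentence names something else, read every energy as electronic energy at B3LYP-D3(BJ)/def2-SVP in the gas phase and every barrier as measured from the reactant at its lowest located minimum. For this step, the calculation arrives at a barrier that comes to 7.1 kcal/mol in electronic energy above the reactant at its lowest located minimum at B3LYP-D3(BJ)/def2-SVP in the gas phase. One functional comes next, with three basis sets in turn. The first single point gives a barrier that comes to 7.5 kcal/mol in electronic energy above the reactant at its lowest located minimum at M06-2X/6-31G(d)//B3LYP-D3(BJ)/def2-SVP in the gas phase. The second gives a barrier that comes to 9.2 kcal/mol in electronic energy above the reactant at its lowest located minimum at M06-2X/6-311+G(d,p)//B3LYP-D3(BJ)/def2-SVP in the gas phase. The third gives a barrier that comes to 10.0 kcal/mol in electronic energy above the reactant at its lowest located minimum at M06-2X/def2-TZVP//B3LYP-D3(BJ)/def2-SVP in the gas phase. Two further levels remain. One of them yields a barrier that comes to 6.2 kcal/mol in electronic energy above the reactant at its lowest located minimum at ωB97X-D/def2-SVP//B3LYP-D3(BJ)/def2-SVP in the gas phase. The other yields a barrier that comes to 9.2 kcal/mol in electronic energy above the reactant at its lowest located minimum at ωB97M-V/def2-TZVP//B3LYP-D3(BJ)/def2-SVP in the gas phase.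

Now the reaction energies, taken in the same order. The optimised structures themselves give a reaction energy of -18.9 kcal/mol in electronic energy between the reactant and the product, each at its lowest located minimum at B3LYP-D3(BJ)/def2-SVP in the gas phase. The three single points with one functional give a reaction energy of -23.3 kcal/mol in electronic energy between the reactant and the product, each at its lowest located minimum at M06-2X/6-31G(d)//B3LYP-D3(BJ)/def2-SVP in the gas phase, then a reaction energy of -22.3 kcal/mol in electronic energy between the reactant and the product, each at its lowest located minimum at M06-2X/6-311+G(d,p)//B3LYP-D3(BJ)/def2-SVP in the gas phase. The third of these comes to a reaction energy of -21.7 kcal/mol in electronic energy between the reactant and the product, each at its lowest located minimum at M06-2X/def2-TZVP//B3LYP-D3(BJ)/def2-SVP in the gas phase. The two remaining levels give a reaction energy of -23.3 kcal/mol in electronic energy between the reactant and the product, each at its lowest located minimum at ωB97X-D/def2-SVP//B3LYP-D3(BJ)/def2-SVP in the gas phase, and then a reaction energy of -23.7 kcal/mol in electronic energy between the reactant and the product, each at its lowest located minimum at ωB97M-V/def2-TZVP//B3LYP-D3(BJ)/def2-SVP in the gas phase.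

That leaves your barrier again, this time as a shift against the geometry's own level, and the order stays as it was. For the first basis set, from B3LYP-D3(BJ)/def2-SVP to M06-2X/6-31G(d)//B3LYP-D3(BJ)/def2-SVP the barrier, counted from the reactant at its lowest located minimum, moves by 0.4 kcal/mol: the two values count as about the same; both barriers are in electronic energy in the gas phase. For the second, from B3LYP-D3(BJ)/def2-SVP to M06-2X/6-311+G(d,p)//B3LYP-D3(BJ)/def2-SVP the barrier, counted from the reactant at its lowest located minimum, rises by 2.1 kcal/mol; both barriers are in electronic energy in the gas phase. For the third, from B3LYP-D3(BJ)/def2-SVP to M06-2X/def2-TZVP//B3LYP-D3(BJ)/def2-SVP the barrier, counted from the reactant at its lowest located minimum, rises by 2.9 kcal/mol; both barriers are in electronic energy in the gas phase. Two levels are still open. For the first of them, from B3LYP-D3(BJ)/def2-SVP to ωB97X-D/def2-SVP//B3LYP-D3(BJ)/def2-SVP the barrier, counted from the reactant at its lowest located minimum, moves by 0.9 kcal/mol: the two values count as about the same; both barriers are in electronic energy in the gas phase. For the other, from B3LYP-D3(BJ)/def2-SVP to ωB97M-V/def2-TZVP//B3LYP-D3(BJ)/def2-SVP the barrier, counted from the reactant at its lowest located minimum, rises by 2.1 kcal/mol; both barriers are in electronic energy in the gas phase.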